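Study notes, one change on a diene. Read the fluoro pair off the drawing: `F/[CH:8]=[CH:3]/[CH:9]=[CH2:5].O=C1C=C(Br)C(=O)[CH:2]=[CH:6]1>>O=C1C=C(Br)C(=O)[C@@H:2]2[CH2:5][CH:9]=[CH:3][C@@H:8](F)[C@H:6]12`. The methyl pair carries another group on C8: `C/[CH:8]=[CH:3]/[CH:9]=[CH2:5].O=C1C=C(Br)C(=O)[CH:2]=[CH:6]1>>C[C@@H:8]1[CH:3]=[CH:9][CH2:5][C@H:2]2C(=O)C(Br)=CC(=O)[C@@H:6]12`. In both, the dienophile `O=C1[CH:6]=[CH:2]C(=O)C(Br)=C1` is a six-membered ring with two carbonyl groups, and a bromine sits on the ring double bond that stays out of the reaction. C2 and C6 are the two unsubstituted carbons of the other ring double bond. On the diene, C5 is a plain methylene end and C8 carries the group. Two bonds form, C5-C2 and C8-C6. The varied group stands directly on C8, an atom that takes on one of those new bonds: fluorine in one member, a methyl group in the other. The reacting atoms make a ring of six atoms at the transition state, exo in both members.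

The forecaster reasoned that the barrier would hang chiefly on how high the diene's occupied orbital sat. From the structures one would expect the methyl group to act as a donor, raising that orbital toward the empty orbital of the dienophile. The forecaster argued that fluorine's inductive pull would outweigh its lone-pair donation. It reasoned that this pull would lower the occupied orbital. The forecaster concluded that the methyl member would have the lower barrier and guessed the size of the gap.

Barriers are counted from the separated molecules; unless something else is named they are given in electronic energy, in the gas phase, at ωB97M-V/def2-TZVP//B3LYP-D3(BJ)/def2-SVP. The blind forecast that the methyl member would have the lower barrier holds: the barrier in electronic energy above the separated molecules at ωB97M-V/def2-TZVP//B3LYP-D3(BJ)/def2-SVP in the gas phase for the methyl member, 14.0 kcal/mol, is lower than that for the fluoro member, 16.6 kcal/mol. On the size of the gap, the blind forecast of 2.0 kcal/mol for the gap by which the methyl member would lie below the other, both barriers taken in electronic energy above the separated molecules at ωB97M-V/def2-TZVP//B3LYP-D3(BJ)/def2-SVP in the gas phase, came out 0.6 kcal/mol too small, which counts as a hit. For the pair as drawn, the barrier in electronic energy above the separated molecules at ωB97M-V/def2-TZVP//B3LYP-D3(BJ)/def2-SVP in the gas phase of the fluoro member lies 2.6 kcal/mol above that of the methyl member.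

Now the two transition states. Charges are IAO charges and bond orders are Wiberg bond orders in the IAO basis, at B3LYP-D3(BJ)/def2-SVP. The transition state is early in both members. At the bond that the group's own carbon makes, and on the other reacting carbons, the two members are about the same in the share of its change in bond order that C8-C6 has made, the charge on C5, the charge on C2 and the charge on C6, all at the transition state. On C8 itself, the charge on C8 at the transition state of the fluoro member, 0.20 e, is more positive than that at the transition state of the methyl member, -0.06 e. At the methylene end of the diene, the share of its change in bond order that C5-C2 has made at the transition state of the methyl member, 44%, is larger than that at the transition state of the fluoro member, 37%. Within the fluoro member, at the transition state of the fluoro member, C5-C2 and C8-C6 are about equally far along.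

Where the step ends: the reaction energy in electronic energy between the separate, relaxed molecules of the two sides at ωB97M-V/def2-TZVP//B3LYP-D3(BJ)/def2-SVP in the gas phase for the fluoro member, -45.6 kcal/mol, is lower than that for the methyl member, -43.9 kcal/mol. A second look at the two barriers: the barrier in electronic energy above the separated molecules at B3LYP-D3(BJ)/def2-SVP in the gas phase for the methyl member, 6.6 kcal/mol, is lower than that for the fluoro member, 9.9 kcal/mol.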